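The forecaster reasoned from the two structures alone and asked which molecule would supply four carbons and which would supply two. The step as drawn runs `C[c:9]1oc(=O)[cH:4][cH:5][cH:2]1.CS[C:6]#[CH:8]>>CS[C:6]1=[CH:8][C@:9]2(C)OC(=O)[C@H:4]1[CH:5]=[CH:2]2`. As drawn, from left to right, this step is a Diels-Alder reaction of a 2-pyrone with an alkyne. Of the two molecules, partner A is `C[c:9]1[cH:2][cH:5][cH:4]c(=O)o1`, which bears C2, C4, C5 and C9, and partner B is `[CH:8]#[C:6]SC`, which bears C6 and C8.

Partner A is a six-membered ring of five carbons and one oxygen. C9 carries the methyl group and stands next to the ring oxygen, and the carbonyl carbon links that oxygen to C4. Partner B carries a methylthio group on C6 and a hydrogen on C8. As drawn, two bonds form, C4-C6 and C9-C8. C4-C5 and C2-C9 drop to single bonds, C5-C2 rises to a double bond, and C6-C8 drops to a double bond. In the product C4 and C9 are joined by three bridges of two atoms each: the carbonyl carbon with the ring oxygen, C5 with C2, and C6 with C8.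

The forecaster reasoned that the chain C4, C5, C2, C9 would act as the four-carbon unit and that C6 and C8 would act as the two-carbon unit. It reasoned that the ring carbonyl group would drain the conjugated system and leave C9 as the most electrophilic end of the chain. It thought that the methylthio group should donate into the triple bond and make C8 the nucleophilic end. The forecaster concluded that C8 joining C9 should be the electronically matched pairing. The C9-C8 bond should therefore be the shorter of the two forming bonds at the transition state, and C4-C6 should stay the longer one. The forecaster thought that an alkyne would be a stiff and poorly polarizable partner for the ring. It argued that the loss of translational and rotational freedom should add an entropic penalty to the free energy of activation. The forecaster inferred a definite value for the barrier from these two points. The forecaster pictured a central transition state, since the lengths it had in mind and a ring only partly distorted would point to a position midway along the path.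

For the energies, the level is B3LYP-D3(BJ)/def2-TZVP//B3LYP-D3(BJ)/def2-SVP in the gas phase and the energies are given in free energy (low modes after Grimme, 1 M), unless something else is named; a barrier is counted from the separated molecules. The calculation gives a barrier in free energy (low modes after Grimme, 1 M) above the separated molecules at B3LYP-D3(BJ)/def2-TZVP//B3LYP-D3(BJ)/def2-SVP in the gas phase that comes to 32.9 kcal/mol. The blind forecast of 32.0 kcal/mol for the barrier in free energy (low modes after Grimme, 1 M) above the separated molecules at B3LYP-D3(BJ)/def2-TZVP//B3LYP-D3(BJ)/def2-SVP in the gas phase was 0.9 kcal/mol too low, which counts as a hit. The balance of the whole step stands at a reaction energy of -14.8 kcal/mol in free energy (low modes after Grimme, 1 M) between the separate, relaxed molecules of the two sides at B3LYP-D3(BJ)/def2-TZVP//B3LYP-D3(BJ)/def2-SVP in the gas phase.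

The geometry of the saddle point comes next. The optimised structure has C4-C6 at 2.38 Å at the transition state. The forecast of 2.52 Å for C4-C6 was 0.14 Å too long, which counts as a hit. At the methyl-bearing carbon the calculation locates C9-C8 at 2.10 Å. The forecast of 2.22 Å for C9-C8 was 0.12 Å too long, which counts as a hit. Where the path ends, the product carries C4-C6 at 1.53 Å at the product end of the path and C9-C8 at 1.52 Å.

The separated molecules offer their frontier orbitals for comparison. In partner A the calculation places the HOMO of partner A at -6.5 eV at B3LYP-D3(BJ)/def2-SVP and the LUMO of partner A at -1.7 eV at B3LYP-D3(BJ)/def2-SVP. Partner B has the HOMO of partner B at -6.2 eV at B3LYP-D3(BJ)/def2-SVP and the LUMO of partner B at -0.1 eV at B3LYP-D3(BJ)/def2-SVP. Across the two molecules, the gap from the HOMO of partner A to the LUMO of partner B at B3LYP-D3(BJ)/def2-SVP, 6.3 eV, is larger than the gap from the HOMO of partner B to the LUMO of partner A at B3LYP-D3(BJ)/def2-SVP, 4.5 eV.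

Charges and bond orders describe the saddle point itself. By bond order is meant the Wiberg bond order in the IAO basis, by charge the IAO charge, at B3LYP-D3(BJ)/def2-SVP. Between the molecules, partner A has given up 0.03 e of charge at the transition state, and partner B has taken up 0.03 e of charge at the transition state. Of the atoms that join, the calculation has C4 with a charge of -0.23 e at the reactant end of the path and C4 with a charge of -0.19 e at the transition state. Across from it stand C6 with a charge of -0.20 e at the reactant end of the path and C6 with a charge of -0.19 e at the transition state.

How far have the bonds come? Among the forming bonds the structure has a bond order of 0.26 for C4-C6 and a bond order of 0.38 for C9-C8. C4-C6 stands at 27% of its change in bond order, and C9-C8 stands at 39% of its change in bond order. Inside the ring of partner A the structure carries a bond order of 1.45 for C5-C2, a bond order of 1.43 for C4-C5 and a bond order of 1.31 for C2-C9. The alkyne carbons of partner B stand at a bond order of 2.34 for C6-C8. Along the path the bonds change in one stage. The two forming bonds have made 33% of their change in bond order on average at the transition state. The blind forecast that the transition state would be central does not hold: this is an early transition state. For steps of this kind the more reliable ωB97M-V/def2-TZVP puts the reaction energy about 9 kcal/mol lower than B3LYP-D3(BJ)/def2-TZVP does, which would make it about -24 kcal/mol in free energy for this step.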